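Start with what the forecaster could see, and what it could not. It saw the structures and the bonds that change, and it knew what was asked. It saw no number from the calculation. You can stand in the same place, with the same drawing in front of you: `CCOC(=O)[C:5]#[N+:1][O-:2].CO[C:3]#[CH:4]>>CCOC(=O)[c:5]1[n:1][o:2][cH:4][c:3]1OC`.

The step drawn here, read from left to right, is a 1,3-dipolar cycloaddition of a nitrile oxide to an alkyne.

Partner A is `CCOC(=O)[C:5]#[N+:1][O-:2]`, which bears N1, O2 and C5, and partner B is `[CH:4]#[C:3]OC`, which bears C3 and C4. Now read the drawing. C5 carries the ester group and a triple bond to N1, and N1 bears O2. N1 has a formal positive charge and O2 a formal negative one. C3 carries the methoxy group, and C4 is the terminal carbon of the triple bond. Two bonds form, C5-C3 and O2-C4, and the product has a five-membered ring.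

What can you reason from this alone? The forecaster reasoned that the ester group should withdraw electron density and make C5 the electrophilic end. It reasoned that O2 would be the nucleophilic end. It also reasoned that the methoxy group should push electron density into the triple bond and make C4 the nucleophilic position. The forecaster inferred that the natural match would pair C5 with C4. It judged the drawn pairing of C5 with C3 and O2 with C4 to be mismatched. It expected the mismatch to weaken the stabilising charge transfer and to put the barrier above that of a matched pair. It also expected the reactive dipole and the activated alkyne to hold the barrier down.

What about the geometry? The forecaster expected both forming bonds to be long at the transition state. It expected neither bond to lead strongly in a mismatched pairing. It argued that the carbon-carbon bond should be slightly shorter than the oxygen-carbon bond because two carbon centres should overlap better. The forecaster pictured both bonds still distant from their final lengths and the triple bond only slightly bent. It concluded that the transition state would be central.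

Now turn to the calculation. The path has a single stage. For the energies, energies are given in electronic energy at ωB97M-V/def2-TZVP//B3LYP-D3(BJ)/def2-SVP in the gas phase, unless something else is named, and a barrier is counted from the complex of the two partners. Across the whole step the calculation arrives at a -84.2 kcal/mol reaction energy in electronic energy between the minima at the two ends of the path at ωB97M-V/def2-TZVP//B3LYP-D3(BJ)/def2-SVP in the gas phase.

How high is the pass on the way there? One figure on offer is an 11.7 kcal/mol barrier in electronic energy above the separated molecules at B3LYP-D3(BJ)/def2-SVP in the gas phase. The figure you came for is a 20.0 kcal/mol barrier in electronic energy above the complex of the two partners at ωB97M-V/def2-TZVP//B3LYP-D3(BJ)/def2-SVP in the gas phase. The blind forecast of 13.0 kcal/mol for the barrier in electronic energy above the complex of the two partners at ωB97M-V/def2-TZVP//B3LYP-D3(BJ)/def2-SVP in the gas phase came out 7.0 kcal/mol too low.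

What does reaching the saddle point cost each partner? The electronic distortion energy of partner B at B3LYP-D3(BJ)/def2-SVP in the gas phase, 7.5 kcal/mol, is smaller than that of partner A, 16.6 kcal/mol. Set against those costs stands an electronic interaction energy of -12.3 kcal/mol between the two distorted partners at the transition state at B3LYP-D3(BJ)/def2-SVP in the gas phase.

Next, look at the frontier orbitals. Partner A has the HOMO of partner A at -7.6 eV at B3LYP-D3(BJ)/def2-SVP and the LUMO of partner A at -1.8 eV at B3LYP-D3(BJ)/def2-SVP. Partner B has the HOMO of partner B at -6.6 eV at B3LYP-D3(BJ)/def2-SVP and the LUMO of partner B at 1.3 eV at B3LYP-D3(BJ)/def2-SVP. The gap from the HOMO of partner B to the LUMO of partner A at B3LYP-D3(BJ)/def2-SVP, 4.8 eV, is smaller than the gap from the HOMO of partner A to the LUMO of partner B at B3LYP-D3(BJ)/def2-SVP, 9.0 eV.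

Now for the geometry of the saddle point. The optimised structure has a C5-C3 distance of 2.22 Å at the transition state. The forecast of 2.20 Å for C5-C3 came out 0.02 Å too short, which counts as a hit. The second forming bond comes in with an O2-C4 distance of 2.38 Å. The forecast of 2.28 Å for O2-C4 came out 0.10 Å too short, which counts as a hit. In the finished ring you find a C5-C3 distance of 1.44 Å at the product end of the path and an O2-C4 distance of 1.35 Å.

The bonds themselves come next, and charges are IAO charges and bond orders are Wiberg bond orders in the IAO basis, at B3LYP-D3(BJ)/def2-SVP. The new bonds stand at a bond order of 0.26 for C5-C3 at the transition state and a bond order of 0.20 for O2-C4. Inside the partners the same structure shows a bond order of 1.48 for N1-O2, a bond order of 2.06 for C5-N1 and a bond order of 2.48 for C3-C4.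

So how far along is the path at this point? C5-C3 has made 22% of its change in bond order, and O2-C4 has made 17% of its change in bond order. The two forming bonds have made 20% of their change in bond order on average. The computed structure also carries a synchronicity of 0.87 at the transition state. The blind forecast that the transition state would be central does not hold: the saddle point is early.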